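`c1ccc(O[C@H:8]2[CH:1]=[CH:3][O:7]2)cc1`

The bonds to be made and broken lie among O7, C8, C1 and C3 in `c1ccc(O[C@H:8]2[CH:1]=[CH:3][O:7]2)cc1>>c1ccc(O/[CH:8]=[CH:1]/[CH:3]=[O:7])cc1`.

The step drawn here, read from left to right, is a four-electron ring opening of a 2H-oxete.

What is the reactant? It is `[CH:3]1=[CH:1][C@H:8](Oc2ccccc2)[O:7]1`, a four-membered ring of O7, C8, C1 and C3. C8 is the saturated ring carbon, bonded to O7 and to C1. It bears one hydrogen and the phenoxy group, and it is a stereocentre as drawn. C1 and C3 carry one hydrogen each and are joined by the double bond of the ring. C3 closes the ring through its bond to O7.

What lies outside the reacting bonds? The phenyl ring hangs on the oxygen attached to C8, and none of its bonds changes. That oxygen stays bonded to C8 throughout the step. No hydrogen moves either.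

Which bond is broken? O7-C8 breaks. It is the one bond lost between two atoms, and the ring opens there. No pair of atoms that was unbonded in the reactant becomes bonded, so the drawing shows no new connection. The four atoms remain linked as a chain running C8, C1, C3, O7.

What happens to the bonds of that chain? O7-C3 rises to a double bond. C3-C1 drops to a single bond. C1-C8 rises to a double bond.

What stands at the two ends of the product, `[O:7]=[CH:3]/[CH:1]=[CH:8]/Oc1ccccc1`? At one end, C3 now bears an aldehyde oxygen. At the other end, C8 has become an alkene carbon and is no longer a stereocentre. C3 and the phenoxy oxygen are drawn trans across the new double bond.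

Counted from the reactant at its lowest located minimum; in this class one molecule passes through the saddle point; all at B3LYP-D3(BJ)/def2-SVP in the gas phase, the geometries and harmonic frequencies too. Vibrations keep half a quantum each even at absolute zero: the zero-point energy; its change on the way to the saddle point goes into the barrier. In electronic energy 11.0 kcal/mol, with zero-point energy 9.9 kcal/mol: this reaction's correction comes to -1.1 kcal/mol. 212 reactions of the class are counted: their median correction is -1.8 kcal/mol, and four of five run from -2.0 kcal/mol to -1.3 kcal/mol. Taking 1.8 kcal/mol off the electronic barrier of each of these reactions gave the one with zero-point energy to within 0.5 kcal/mol in at least four cases in five: the margin to keep. Here: 11.0 kcal/mol less 1.8 kcal/mol leaves 9.2 kcal/mol, against 9.9 kcal/mol computed: 0.7 kcal/mol apart, outside the margin.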